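`COC(=O)Oc1cc[n:6][c:2]([N:3]=[N+:7]=[N-:1])c1`

A: Start with the drawing. C2 sits in a pyridine ring, bonded to the ring nitrogen N6, and it carries the azide chain through N3. N7 is the middle nitrogen of that chain and N1 its terminal one. The methyl carbonate group stands on the ring carbon opposite N6.

B: And the step as drawn?

A: Here it is: `COC(=O)Oc1cc[n:6][c:2]([N:3]=[N+:7]=[N-:1])c1>>COC(=O)Oc1cc[n:6]2[c:2](c1)[n:3][n:7][n:1]2`.

B: Which bond is new on the right?

A: N6-N1 forms. The product as drawn has a five-membered ring fused to the six-membered ring. The left side carries a formal plus charge on N7 and a formal minus charge on N1, and the right side carries no formal charges.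

The step drawn here, read from left to right, is an azide-tetrazole ring closure.

B: Two questions stay open, then. How high is the barrier on the way to that ring, and how far does the number differ from one level to another? Also, what sign does the reaction energy take at each level?

A: The saddle point and the minima on both sides were optimised at B3LYP-D3(BJ)/def2-SVP. Every other level here is a single point on those geometries. Barriers are counted from the reactant at its lowest located minimum; unless something else is named they are given in electronic energy, in the gas phase, at B3LYP-D3(BJ)/def2-SVP.

B: What does the geometry's own level give?

A: The calculation finds a 20.9 kcal/mol barrier in electronic energy above the reactant at its lowest located minimum at B3LYP-D3(BJ)/def2-SVP in the gas phase for this step. Next to it stands a 1.9 kcal/mol reaction energy in electronic energy between the separate, relaxed molecules of the two sides at B3LYP-D3(BJ)/def2-SVP in the gas phase.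

B: Take the dispersion term off and stay on the same basis set. What remains?

A: On those geometries the step shows a 21.6 kcal/mol barrier in electronic energy above the reactant at its lowest located minimum at B3LYP/def2-SVP//B3LYP-D3(BJ)/def2-SVP in the gas phase. With it comes a 2.7 kcal/mol reaction energy in electronic energy between the separate, relaxed molecules of the two sides at B3LYP/def2-SVP//B3LYP-D3(BJ)/def2-SVP in the gas phase. At B3LYP-D3(BJ)/def2-SVP, in electronic energy, the D3(BJ) dispersion term moves the barrier, counted from the reactant at its lowest located minimum, by 0.7 kcal/mol, which counts as about the same.

B: Now let the basis set change as well. Which level do we take up next?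

A: On the same geometries the next single points yield a 23.8 kcal/mol barrier in electronic energy above the reactant at its lowest located minimum at M06-2X/def2-TZVP//B3LYP-D3(BJ)/def2-SVP in the gas phase. Between reactant and product lies a -1.1 kcal/mol reaction energy in electronic energy between the separate, relaxed molecules of the two sides at M06-2X/def2-TZVP//B3LYP-D3(BJ)/def2-SVP in the gas phase. In electronic energy in the gas phase, the change from B3LYP-D3(BJ)/def2-SVP to M06-2X/def2-TZVP//B3LYP-D3(BJ)/def2-SVP raises the barrier, counted from the reactant at its lowest located minimum, by 2.9 kcal/mol.

B: And the remaining level, on the same geometries?

A: The saddle point stands at a 20.3 kcal/mol barrier in electronic energy above the reactant at its lowest located minimum at ωB97M-V/def2-TZVP//B3LYP-D3(BJ)/def2-SVP in the gas phase. The two sides are separated by a -3.5 kcal/mol reaction energy in electronic energy between the separate, relaxed molecules of the two sides at ωB97M-V/def2-TZVP//B3LYP-D3(BJ)/def2-SVP in the gas phase. In electronic energy in the gas phase, the change from B3LYP-D3(BJ)/def2-SVP to ωB97M-V/def2-TZVP//B3LYP-D3(BJ)/def2-SVP moves the barrier, counted from the reactant at its lowest located minimum, by 0.6 kcal/mol, which counts as about the same.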